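`CN(C)C(=O)C1CC[C:9](=[O+:1][O-:2])CC1`

The case under discussion carries a dimethylamide group on one carbon of a cyclohexane ring and, on the ring carbon opposite it, C9, a chain of two oxygens, O1 and O2. The reaction as drawn, with these atoms labelled, is `CN(C)C(=O)C1CC[C:9](=[O+:1][O-:2])CC1>>CN(C)C(=O)C1CC[C:9]2(CC1)[O:1][O:2]2`. The step drawn here, read from left to right, is a closure of a carbonyl oxide to a dioxirane.

The reactant, `CN(C)C(=O)C1CC[C:9](=[O+:1][O-:2])CC1`, is a single molecule with formal charges on two adjacent atoms: O1 bears the plus charge and O2 the minus charge. C9 is joined to O1 by a double bond, and O2 is terminal, bonded to O1 alone. Besides O1, C9 holds two ring methylene groups and no hydrogen, which gives it three bonded partners on this side.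

The product, `CN(C)C(=O)C1CC[C:9]2(CC1)[O:1][O:2]2`, is an isomer of the reactant and carries no formal charge. One new bond stands on this side: C9-O2 forms, between the ring carbon and the formerly terminal oxygen. C9-O1 drops to a single bond. No atom loses a bonded partner, and C9 has four partners here, all joined by single bonds. The new ring has three members. C9 belongs to both rings of the product as a spiro centre.

A single level serves throughout, B3LYP-D3(BJ)/def2-SVP in the gas phase, for geometries and harmonic frequencies too; the class is one in which one molecule becomes another; the two reaction energies told here are taken between the reactant and the product, each at its lowest located minimum, as the product side's energy less the reactant side's; for the free energies every species is an ideal gas at 1 atm and 298.15 K; the entropy term is minus the temperature times the change of entropy, product side less reactant side, a plus sign for entropy lost. A correction of +0.5 kcal/mol leads from this step's reaction energy of -20.8 kcal/mol in electronic energy to -20.3 kcal/mol in free energy. Taking every class together, over 17,607 computed steps in which one molecule becomes another, none larger than 26 non-hydrogen atoms, the median of the corrections is +0.1 kcal/mol and four in five fall between -1.6 kcal/mol and +3.1 kcal/mol; for a step whose class is not counted, that gives the rule by the count of molecules: the electronic reaction energy as it stands, margin 3.0 kcal/mol. In this one class 32 steps are counted: median correction +1.1 kcal/mol, four fifths of them between +0.3 kcal/mol and +1.6 kcal/mol; the step told here stands inside that range. With the class known, add 1.1 kcal/mol to a further step's electronic reaction energy to get the one in free energy, with a margin of 0.8 kcal/mol, that range's farthest reach from its median, which covers at least four in five of the counted steps; the margins told here describe the correction's spread, not the reaction energy's accuracy; 0.8 kcal/mol on a median correction of 1.1 kcal/mol: more than half: what the class adds for a further step is the direction of the correction more than a number. Here the rule by the count of molecules leaves -20.8 kcal/mol as it stands, and the calculation gives -20.3 kcal/mol: a gap of 0.5 kcal/mol, inside that rule's margin of 3.0 kcal/mol. The class's rule on this step: -20.8 kcal/mol plus 1.1 kcal/mol gives -19.7 kcal/mol, which lies 0.6 kcal/mol from the computed -20.3 kcal/mol, inside the class's margin of 0.8 kcal/mol; the nearer estimate is the one by the count of molecules.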